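`C1CC[CH:8]=[N+:4]([O-:7])C1.CO[C:3]#[C:1]C>>CO[C:3]1=[C:1](C)[C@H:8]2CCCC[N:4]2[O:7]1`

`C1CC[CH:8]=[N+:4]([O-:7])C1.C[C:1]#[C:3]CO>>C[C:1]1=[C:3](CO)[O:7][N:4]2CCCC[C@H:8]21`

One class holds both reactions shown: taken from left to right as drawn, either one is a 1,3-dipolar cycloaddition of a nitrone to an alkyne.

The single change between the two structures is the group on C3: a methoxy group in the methoxy member, a hydroxymethyl group in the hydroxymethyl member. The left-hand side of each reaction holds two molecules. One is the cyclic nitrone, a six-membered ring that contains the double bond C8-N4; O7 is attached to N4, with a positive formal charge on N4 and a negative one on O7. The other is an alkyne with the triple bond C1-C3 and a methyl group on C1. The right-hand side holds one bicyclic molecule, in which a five-membered ring of C1, C3, O7, N4 and C8 shares the bond C8-N4 with the six-membered ring. Two bonds are new on this side in both reactions: C8-C1 and O7-C3. C8-N4 drops to a single bond, C1-C3 is a double bond on the right-hand side, and the two formal charges are gone. On both sides of each reaction the changed group stands directly on C3, one end of the new bond O7-C3: the methoxy group through its oxygen, the hydroxymethyl group through its methylene carbon.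

A difference of 1.0 kcal/mol or less is too close to call; above that, the lower reaction energy is the more negative or less positive one; the level B3LYP-D3(BJ)/def2-SVP and electronic energy are common to the four reaction energies; either member's reaction energy is a difference between the separate, relaxed molecules of the two sides: right-hand side less left-hand side; reactants and products keep their gas-phase structures, and the solvent model is applied to these in a single-point calculation. The methoxy member's reaction energy in the gas phase amounts to -56.0 kcal/mol, the hydroxymethyl member's to -48.1 kcal/mol; the methoxy member's reaction energy is the lower of the two, by 7.9 kcal/mol. Taken in a conductor-like polarizable continuum model of acetonitrile, the reaction energy is -49.4 kcal/mol in the methoxy member's case and -41.5 kcal/mol in the hydroxymethyl member's; the methoxy member's reaction energy is the lower of the two, by 7.9 kcal/mol. Run the hydroxymethyl member's reaction forwards and the methoxy member's backwards, on paper: the energy of that exchange is the hydroxymethyl member's reaction energy less the methoxy member's. On going from the gas phase to the conductor-like model of acetonitrile the reaction energy of the methoxy member shifts by +6.6 kcal/mol, the one of the hydroxymethyl member by +6.6 kcal/mol: the difference stays at +7.9 kcal/mol, the same to the tenth. In this class, where 301 pairs of 307 reactions are counted, signs aside, the median is 5.4 kcal/mol for a reaction energy's shift and 0.4 kcal/mol for a difference's change, and 1.0 kcal/mol bounds the change in eight pairs out of ten; of 193 pairs with a lower member in the gas phase, that member is still the lower in the conductor-like model of acetonitrile in 174, the other one in none, and the call is too close in 19; this pair is part of that count. For a pair of the class that was not counted, estimate the difference in the conductor-like model of acetonitrile by the one in the gas phase; eight times out of ten the two lie within 1.0 kcal/mol; of the 193 ranked pairs the ranking survives in 174; for a single reaction energy the median shift is 5.4 kcal/mol, two times the difference's 0.4 kcal/mol or more; the accuracy of the continuum model is not what these counts test. In this pair the difference is the same to the tenth at both settings, within the rule's 1.0 kcal/mol; the methoxy member stays the lower member, in the gas phase and in the conductor-like model of acetonitrile.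

How often such an estimate holds was counted on some computed cases of the class; for further cases it may hold less often.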